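`CC(C)/[CH:5]=[S+:9]/[O-:1].CC/[CH:2]=[CH:3]\C`

The sulfur-bearing partner carries an isopropyl group on C5. C5 also bears one hydrogen and is double-bonded to S9. S9 holds the formal positive charge and is joined to O1, which holds the formal negative charge. On the alkene, C2 carries an ethyl group and C3 a methyl group, each with one hydrogen, and the double bond joins C2 and C3. The reaction as drawn is `CC(C)/[CH:5]=[S+:9]/[O-:1].CC/[CH:2]=[CH:3]\C>>CC[C@@H:2]1[C@H:5](C(C)C)[S:9][O:1][C@@H:3]1C`. As drawn, from left to right, this step is a 1,3-dipolar cycloaddition of a sulfine (a thiocarbonyl oxide) to an alkene.

Read across the arrow, the drawing shows two new bonds: C5-C2 forms and O1-C3 forms. C5-S9 drops to a single bond, and C2-C3 drops to a single bond. The product as drawn holds a ring of five atoms. Round that ring, C2 is joined to C5, C5 to S9, S9 to O1, O1 to C3 and C3 back to C2. The isopropyl group stays on C5, the ethyl group on C2 and the methyl group on C3. The transition state on this path is endo, with the methyl group as the reference group.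

Energies and bond orders now come in. What follows is electronic energy at B3LYP-D3(BJ)/def2-SVP in the gas phase wherever nothing else is named, with each barrier counted from the complex of the two partners. By bond order is meant the Wiberg bond order in the IAO basis, by charge the IAO charge. The atoms to watch are C5 with C2 and O1 with C3, the ends of the two new bonds. In the calculation, at 3% of the stretch of the path in which the bonds change the electronic energy at B3LYP-D3(BJ)/def2-SVP in the gas phase is 5.8 kcal/mol above the complex of the two partners, with C5-C2 at 2.71 Å (bond order 0.06), O1-C3 at 2.64 Å (0.05).

Where does the transition state lie? The transition state comes at 48% of the stretch of the path in which the bonds change. The same two pairs of atoms, C5 with C2 and O1 with C3, are the ones to look at there: at 48% of the stretch of the path in which the bonds change the electronic energy at B3LYP-D3(BJ)/def2-SVP in the gas phase is 15.1 kcal/mol above the complex of the two partners, with C5-C2 at 2.21 Å (bond order 0.40), O1-C3 at 2.19 Å (0.30).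

How much of their change in bond order have the two forming bonds made at that point? The two forming bonds have made 36% of their change in bond order at the transition state, on average: by that measure (under 40% early, over 60% late) it is early; where it lies on the way, in per cent of the stretch, is another measure.

The path has a single stage. How high is the climb? In the calculation the climb comes out as a 15.1 kcal/mol barrier in electronic energy above the complex of the two partners at B3LYP-D3(BJ)/def2-SVP in the gas phase. Beside it stands a 23.3 kcal/mol barrier in electronic energy above the complex of the two partners at ωB97M-V/def2-TZVP//B3LYP-D3(BJ)/def2-SVP in the gas phase.

Where does the transition state stand against the product end of the path? The point at 48% of the stretch of the path in which the bonds change is not the path's end: its energy stands 50.5 kcal/mol above the minimum at the product end of the path. The whole step has a reaction energy in electronic energy between the minima at the two ends of the path at B3LYP-D3(BJ)/def2-SVP in the gas phase that comes to -35.4 kcal/mol. The def2-SVP basis is too small for the bonds of oxidised sulfur. For steps of this kind the more reliable ωB97M-V/def2-TZVP puts the reaction energy about 4 kcal/mol higher than B3LYP-D3(BJ)/def2-SVP does, which would make it about -31 kcal/mol for this step.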